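The forecaster saw the drawn structures, the bonds that change, the level and the medium, and it saw no number from the calculation. The reaction as drawn is `o1c2c[cH:5][cH:7][c:8](c2c(O)c(Cc2ccccc2)c1=O)O.[CH3:4]>>C(c1c(=O)oc2c(=[C:8](O)[C@@H:7]([CH3:4])[CH:5]C=2)c1O)c1ccccc1`. In kind, the step is an addition of a small carbon radical to a ring carbon of a six-membered aromatic ring. In the substrate, ring carbon C7 carries a hydrogen and stands between C5 and C8, and C8 bears a hydroxy group. The other reactant is the methyl radical, whose carbon is C4. One new bond forms, C7-C4. In the product C7 carries the methyl group and a hydrogen, C5-C7 turns into a single bond, and C7-C8 drops to a single bond. As drawn, the product has its unpaired electron on C5.

From these drawings alone, the forecaster reasoned that the methyl radical would be small and reactive. It thought the main cost would be the loss of aromatic character in the benzo ring. It argued that the fused lactone ring and the hydroxy groups should extend the conjugation, and that this should stabilise the adduct radical beyond a simple cyclohexadienyl radical. It judged that the ring should be less strongly aromatic than benzene. It assumed that the methyl radical would have open access to C7, since that carbon carries only hydrogen. It expected an electronic barrier slightly below the one for benzene. It reasoned that bringing two species together should add a free-energy cost, mostly from lost translational and rotational entropy. The forecaster reasoned that the addition should release electronic energy, so the transition state should be early. It expected the forming C7-C4 bond to be long there.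

Counting starts at the isolated molecules, in gas-phase free energy (298 K and 1 atm, low modes treated after Grimme). The neural network potential OrbMol v2 supplied the coordinates and energies.

For this addition the computation yields a barrier that comes to 19.9 kcal/mol. The blind guess of 15.5 kcal/mol for the barrier turned out 4.4 kcal/mol too low. The energy balance of the step is a reaction energy of -1.7 kcal/mol between the separated, relaxed molecules of both sides. The path started from one starting conformer.

The ring bonds on either side of C7 are next. The reactant has a C5-C7 separation of 1.39 Å at the path's reactant end and C7-C8 measuring 1.38 Å at the start of the path. The saddle point shows C5-C7 measuring 1.42 Å at the saddle point and C7-C8 measuring 1.40 Å at the transition state. The product shows C5-C7 of length 1.50 Å at the product end of the path and C7-C8 measuring 1.50 Å at the end of the path.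

Now the new bond. The product has C7-C4 measuring 1.55 Å at the product end of the path. The saddle point has C7-C4 of length 2.18 Å at the saddle point. The guess of 2.30 Å for C7-C4 lay 0.12 Å too long. The potential imitates ωB97M-V/def2-TZVPD. To match DFT on like steps, the energy of the separated reactants was raised by four tenths of a kcal/mol.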